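How high is the barrier here? We start at the board with the drawing: `C1C[CH2:8][c:1]2c([C@H]1C)[nH]c(=O)[c:7](C#[N:9])[c:5]2-[c:10]1[n:2](cc[cH:6]1)[CH3:3]`. We read the moving part as the bond C5-C10, which joins a pyridone ring to a pyrrole ring. The step is a biaryl-type turn through the plane. The pyridone carbonyl sits beside C7, and a saturated ring is fused to the pyridone ring at C1, with a methyl group of its own on the side of the ring nitrogen. Next to the axis, N2 bears a methyl group, C6 bears a hydrogen, C1 belongs to a fused ring and C7 bears a cyano group. OrbMol v2 (a neural network potential) gave both energies and geometries.

The forecaster, with only the drawing and the motion in hand, reasoned that the substituents on both neighbours of C5 kept the rings well away from coplanarity at the start. The methyl group on N2 had to avoid both flanking groups, which suggested a strongly twisted minimum, yet the outward splay of the pyrrole substituents and the thin cyano group seemed to leave room for some conjugation, short of a fully perpendicular arrangement. The forecaster judged the cheaper passage to be methyl past cyano with hydrogen past methylene, since pushing the methyl into the ring methylene at C1 looked worse. That picture resembled a hindered biaryl with a pair of substantial contacts. The wider exterior angles of the pyrrole ring, in-plane bending of the cyano group and puckering of the saturated ring all promised relief, and regained conjugation in the flat form helped a little. The forecaster therefore settled on a moderate barrier.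

Now we set the forecast aside and read the calculation. The potential was built to copy ωB97M-V with def2-TZVPD. We take the geometry first. The twist about C5-C10 reads 6° at the transition state, against about 60° before the turn and about 65° after the turn. For the twist at the start the guess stood at 70°, about 10° too wide. At the saddle point C1 faces C6 and C7 faces N2. The torsion angle C1-C5-C10-N2 is 180° at the saddle point. Next we read the contacts across the axis, one edge at a time. On the edge where C1 faces C6, the closest contact at the transition state is H8···H6 at 1.82 Å. At the saddle point, where C7 meets N2, N9···H3 is down to 2.42 Å. Then we check the bond itself and the angle at C5. At the saddle point C5-C10 comes to 1.47 Å; it is 1.47 Å before the turn and 1.48 Å after the turn. The angle C7-C5-C10 is 120° before the turn, 127° in the transition state and 119° after the turn. That leaves the energy. Energies are gas-phase electronic energy, counted from the first minimum. We read off a climb of 20.7 kcal/mol to the saddle point. The path started from a single starting conformer. For the barrier the guess was 15.0 kcal/mol, 5.7 kcal/mol too low. Last, we compare the ends of the path. The end lies at 0.9 kcal/mol against the start, which counts as level. One note closes the board. Only this passage was computed, not the one that brings C1 past N2.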